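`COC(OC)c1cc(C)[c:4]([N:5]=[N+:3]=[N-:2])[n:9]c1`

The azide group sits on C4, and the ring nitrogen N9 is the direct neighbour of C4 in the six-membered ring. The other ring neighbour of C4 carries the methyl group. The dimethoxymethyl group stands further round the ring, away from both reacting atoms. The step as drawn is `COC(OC)c1cc(C)[c:4]([N:5]=[N+:3]=[N-:2])[n:9]c1>>COC(OC)c1cc(C)[c:4]2[n:9](c1)[n:2][n:3][n:5]2`. The step drawn here, read from left to right, is an azide-tetrazole ring closure. The end nitrogen of the azide, N2, swings over to N9, and N9-N2 forms. That is the one new bond drawn, and no bond is drawn as breaking. The product carries a five-membered ring fused to the six-membered one.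

The forecaster reasoned that the azide would have to bend considerably from its straight shape. It thought the lone pair on N9 would be a poor attacker. It expected the methyl group to help the closure along and take a little off the barrier. It judged that the dimethoxymethyl group would have next to no effect. The forecaster reasoned that the new nitrogen-nitrogen bond and the new ring would favour the product. It expected the six-membered ring to give up part of its stabilisation, and it thought the large polarity of the product would cost energy with nothing around to compensate. It concluded that the closure would run downhill overall, with the methyl group helping a bit.

Unless the sentence names something else, read every energy as electronic energy at ωB97M-V/def2-TZVP on geometries from B3LYP-D3(BJ)/def2-SVP in the gas phase and every barrier as measured from the reactant at its lowest located minimum. For the climb to the saddle point, the calculation gives a 19.6 kcal/mol barrier in electronic energy above the reactant at its lowest located minimum at ωB97M-V/def2-TZVP//B3LYP-D3(BJ)/def2-SVP in the gas phase. The blind forecast of 24.0 kcal/mol for the barrier in electronic energy above the reactant at its lowest located minimum at ωB97M-V/def2-TZVP//B3LYP-D3(BJ)/def2-SVP in the gas phase lies 4.4 kcal/mol over the calculated value.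

Zero-point energy is the vibrational energy that a molecule keeps even at absolute zero. Counting it, the step has a 19.1 kcal/mol barrier in electronic energy with zero-point energy above the reactant at its lowest located minimum at ωB97M-V/def2-TZVP//B3LYP-D3(BJ)/def2-SVP in the gas phase. Next comes an 18.5 kcal/mol barrier in enthalpy above the reactant at its lowest located minimum at ωB97M-V/def2-TZVP//B3LYP-D3(BJ)/def2-SVP in the gas phase. Free energy then brings a 20.0 kcal/mol barrier in free energy (harmonic, 1 atm) above the reactant at its lowest located minimum at ωB97M-V/def2-TZVP//B3LYP-D3(BJ)/def2-SVP in the gas phase. A separate treatment of the low modes yields a 19.7 kcal/mol barrier in free energy (low modes after Grimme, 1 atm) above the reactant at its lowest located minimum at ωB97M-V/def2-TZVP//B3LYP-D3(BJ)/def2-SVP in the gas phase. A change of standard state gives a 20.0 kcal/mol barrier in free energy (harmonic, 1 M) above the reactant at its lowest located minimum at ωB97M-V/def2-TZVP//B3LYP-D3(BJ)/def2-SVP in the gas phase. With both choices made, the step has a 19.7 kcal/mol barrier in free energy (low modes after Grimme, 1 M) above the reactant at its lowest located minimum at ωB97M-V/def2-TZVP//B3LYP-D3(BJ)/def2-SVP in the gas phase.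

The count can also start from the near end of the path itself, and from there the calculation has a 19.6 kcal/mol barrier in electronic energy above the minimum at the reactant end of the path at ωB97M-V/def2-TZVP//B3LYP-D3(BJ)/def2-SVP in the gas phase.

Now for where the step leads. The closure shows a reaction energy that comes to -5.5 kcal/mol in electronic energy between the reactant and the product, each at its lowest located minimum at ωB97M-V/def2-TZVP//B3LYP-D3(BJ)/def2-SVP in the gas phase. The path shows a reaction energy that comes to -5.5 kcal/mol in electronic energy between the minima at the two ends of the path at ωB97M-V/def2-TZVP//B3LYP-D3(BJ)/def2-SVP in the gas phase. The path also carries a reaction energy that comes to 0.3 kcal/mol in electronic energy between the minima at the two ends of the path at B3LYP-D3(BJ)/def2-SVP in the gas phase. The blind forecast of -4.0 kcal/mol for the reaction energy in electronic energy between the reactant and the product, each at its lowest located minimum at ωB97M-V/def2-TZVP//B3LYP-D3(BJ)/def2-SVP in the gas phase lies 1.5 kcal/mol over the calculated value and counts as a hit.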